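`CC/[CH:2]=[N+:6](/C)[O-:4].CO[CH:8]=[CH2:1]>>CC[C@H:2]1[N:6](C)[O:4][C@@H:8](OC)[CH2:1]1`

`CC/[CH:2]=[N+:6](/C)[O-:4].C[CH:8]=[CH2:1]>>CC[C@@H:2]1[N:6](C)[O:4][C@H:8](C)[CH2:1]1`

The pair shown is made of two reactions of a single class: each time, from left to right as drawn, a 1,3-dipolar cycloaddition of a nitrone to an alkene.

The single change between the two structures is one group: a methoxy group in the methoxy member, a methyl group in the methyl member. On the left-hand side of each member stand two molecules. One is the nitrone, common to both members, with a double bond C2-N6, a positive formal charge on N6 and a negative one on O4. The other is an alkene with a double bond C1-C8, C1 being its methylene end. On the right-hand side stands one molecule, a five-membered ring running through C2, N6, O4, C8 and C1, in which N6 and O4 carry no formal charge. Two bonds form in both members, C2-C1 and O4-C8, and they close the ring. C2-N6 drops to a single bond, and C1-C8 drops to a single bond. The changed group stands on C8, an atom whose bonds change. On the left-hand side C8 is the alkene carbon doubly bonded to C1; on the right-hand side it is the ring carbon bonded to O4 and C1. In the methoxy member the group joins C8 through its oxygen, in the methyl member through its carbon.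

Lower means more negative or less positive, and a lower member is named only where the two differ by more than 1.0 kcal/mol; the structures of reactants and products were optimised once, at B3LYP-D3(BJ)/def2-SVP, and their harmonic frequencies come from that level too; only the kind of energy changes; level and medium stay B3LYP-D3(BJ)/def2-SVP and the gas phase; both reaction energies are defined alike: the difference between the separate, relaxed molecules of the two sides, with the left-hand side subtracted; in the free energies the temperature is 298.15 K and each molecule is an ideal gas at 1 atm; where two molecules become one, the free motion of two is traded for vibration in one, and the entropy so lost puts the reaction energy in free energy above the electronic one.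

For the reaction energy in electronic energy the calculation returns -32.5 kcal/mol for the methoxy member and -30.4 kcal/mol for the methyl member; the two differ by 2.1 kcal/mol, with the methoxy member the lower.

The methoxy member has a reaction energy of -15.8 kcal/mol in free energy, the methyl member one of -13.0 kcal/mol; the difference comes to 2.8 kcal/mol, and the lower value belongs to the methoxy member.

Subtracting the methoxy member's reaction energy from the methyl member's gives the energy of a formal exchange: the methyl member's reaction forwards, the methoxy member's backwards.

The methoxy member's reaction energy shifts by +16.7 kcal/mol between electronic energy and free energy; the methyl member's shifts by +17.4 kcal/mol; that takes the difference from +2.1 kcal/mol to +2.8 kcal/mol: a change of 0.7 kcal/mol.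

From 654 reactions of this class 542 pairs were formed and counted: a reaction energy shifts by 17.4 kcal/mol in the median, a difference by 0.5 kcal/mol (sizes only); eight in ten differences change by 1.0 kcal/mol at most; a lower member is named in electronic energy in 389 pairs; in free energy that member stays lower in 361, gives way in none, and the call is too close in 28; the pairs counted for the class include this pair.

If a further pair from the class is to be judged, carry the difference in electronic energy over unchanged; eight times out of ten the difference in free energy lies within 1.0 kcal/mol of that; the ranking is kept in 361 of 389 ranked pairs; one reaction energy alone shifts by 17.4 kcal/mol in the median, at least double the 0.5 kcal/mol of a difference; agreement between the two settings is counted; the accuracy of the harmonic treatment is a separate matter.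

For this pair the rule is off by 0.7 kcal/mol, a miss within the 1.0 kcal/mol that covers eight pairs in ten; the ranking is the same both times: the methoxy member lies lower in electronic energy and in free energy.

How often such an estimate holds was counted on some computed cases of the class; for further cases it may hold less often.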